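`COc1ccc([C:3]#[N+:1][N-:7][C:4](OC)=[O:9])cc1>>COc1ccc(-[c:3]2[o:9][c:4](OC)[n:7][n:1]2)cc1`

`CO[C:4](=[O:9])[N-:7][N+:1]#[C:3]c1ccc(C(F)(F)F)cc1>>CO[c:4]1[o:9][c:3](-c2ccc(C(F)(F)F)cc2)[n:1][n:7]1`

Taken from left to right as drawn, the one reaction is a ring closure of an N-acyl nitrile imine to a 1,3,4-oxadiazole and so is the other.

The one change between the two structures is the para substituent on the aryl ring: a methoxy group in the 4-methoxyphenyl member, a trifluoromethyl group in the 4-(trifluoromethyl)phenyl member. The atom labels mean the same atoms in both members, so one account covers the two.

Left-hand side: an open chain. C3 carries the aryl ring and is triply bonded to N1. N1 bears a formal positive charge and is bonded to N7, which bears a formal negative charge. N7 carries a methoxycarbonyl group, with C4 as its carbonyl carbon and O9 as its carbonyl oxygen.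

Right-hand side: a five-membered oxadiazole ring made up of C3, N1, N7, C4 and O9, with the formal charges gone. C3-O9 is the new bond, the one connection that the left-hand side lacks. No connection is gone. In the drawing, C3-N1 drops from a triple to a double bond, C4-O9 drops to a single bond, and N7-C4 rises to a double bond.

The changed group sits further off. C3 is an atom whose bonds change, and the aryl carbon bonded to it is next to such an atom. The group stands on the para carbon of that ring, on the left-hand and right-hand sides alike.

Both reaction energies are defined alike: the difference between the reactant and the product, each at its lowest located minimum, with the left-hand side subtracted; the level B3LYP-D3(BJ)/def2-SVP and the gas phase are common to the four reaction energies; neither kind of energy has structures of its own: structures and harmonic frequencies are those of B3LYP-D3(BJ)/def2-SVP; a difference of 1.0 kcal/mol or less is too close to call; above that, the lower reaction energy is the more negative or less positive one; each free energy is that of ideal gases at 1 atm and 298.15 K.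

For the reaction energy in electronic energy the calculation returns -21.7 kcal/mol for the 4-methoxyphenyl member and -24.8 kcal/mol for the 4-(trifluoromethyl)phenyl member, so that the 4-(trifluoromethyl)phenyl member lies 3.1 kcal/mol lower.

In free energy, -17.9 kcal/mol is computed as the reaction energy of the 4-methoxyphenyl member, -21.0 kcal/mol as that of the 4-(trifluoromethyl)phenyl member; the difference comes to 3.1 kcal/mol, and the lower value belongs to the 4-(trifluoromethyl)phenyl member.

The difference, the 4-(trifluoromethyl)phenyl member's reaction energy less the 4-methoxyphenyl member's, is what a formal exchange would cost or give: the 4-(trifluoromethyl)phenyl member's reaction forwards together with the 4-methoxyphenyl member's backwards.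

From electronic energy to free energy, +3.8 kcal/mol is the shift of the 4-methoxyphenyl member's reaction energy and +3.8 kcal/mol that of the 4-(trifluoromethyl)phenyl member's; the difference is -3.1 kcal/mol both times: unchanged to the tenth.

For this class the count runs over 56 pairs, which draw on 53 reactions: one reaction energy shifts by 3.7 kcal/mol and a pair's difference by 0.3 kcal/mol (median sizes); in eight pairs out of ten the difference changes by 0.7 kcal/mol at most; a lower member can be named in electronic energy in 30 pairs: in free energy the same member is lower in 29, the other in none, and the call is too close in 1; this pair was itself counted.

Given a further pair from this class, estimate the difference in free energy by the one in electronic energy; eight times out of ten the two lie within 0.7 kcal/mol; the lower member stays the lower in 29 of 30 pairs that can be ranked; for a single reaction energy the median shift is 3.7 kcal/mol, two times the difference's 0.3 kcal/mol or more; agreement between the two settings is counted; the accuracy of the harmonic treatment is a separate matter.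

In this pair the difference is the same to the tenth at both settings, within the rule's 0.7 kcal/mol; the ranking is the same both times: the 4-(trifluoromethyl)phenyl member lies lower in electronic energy and in free energy.

How often such an estimate holds was counted on some computed cases of the class; for further cases it may hold less often.

B3LYP-D3(BJ)/def2-SVP puts the electronic reaction energies too high: on the same geometries ωB97M-V/def2-TZVP gives -30.2 kcal/mol for the 4-methoxyphenyl member and -34.9 kcal/mol for the 4-(trifluoromethyl)phenyl member.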